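Trace the step `CC(C)C[C@H:6]([CH:5]=[CH2:7])[S:3][C:8]#[N:1]>>CC(C)C/[CH:6]=[CH:5]/[CH2:7][N:1]=[C:8]=[S:3]` from the structures: which bonds change, in what sequence, and where does the transition state lie?

C6 bears an isobutyl chain, the sulfur S3 and the alkene carbon C5, which is doubly bonded to the terminal methylene carbon C7. S3 links C6 to the cyano carbon C8, and C8 is triply bonded to N1. As drawn, S3-C6 breaks and N1-C7 forms. In the same step C5-C7 drops to a single bond, C6-C5 rises to a double bond, N1-C8 drops to a double bond and C8-S3 rises to a double bond. At the transition state the reacting atoms form a ring of six atoms. The step drawn here, read from left to right, is a [3,3]-sigmatropic rearrangement of an allylic cyanate or thiocyanate to an isocyanate or isothiocyanate.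

The forecaster reasoned that one cyclic transition state should carry these changes, so the path would run as one smooth stage with no intermediate. The forecaster judged that a moderately downhill cyclic rearrangement should have a barrier of predictable height, and it guessed a value for it. The forecaster reasoned that sulfur should leave the secondary carbon C6 readily, while nitrogen would have to cross a considerable distance to reach C7. The forecaster concluded that S3-C6 should change before N1-C7. The forecaster expected a transition state roughly midway between the two ends, since it thought the ring there would still be genuinely bond-forming.

The setting, unless another is named: electronic energy, B3LYP-D3(BJ)/def2-SVP, the gas phase, with a barrier measured from the minimum at the reactant end of the path. The charges are IAO charges and the bond orders are of Wiberg's kind, in the IAO basis.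

How many stages does the path have? The blind forecast that the path would run in one stage holds: the path has a single stage.

The two bonds to watch along it are N1-C7 and S3-C6. 3% of the way along the stretch of the path in which the bonds change, the electronic energy at B3LYP-D3(BJ)/def2-SVP in the gas phase lies 5.0 kcal/mol above the minimum at the reactant end of the path; N1-C7 measures 2.86 Å (bond order 0.02), S3-C6 measures 2.03 Å (0.80).

Where does the transition state lie? 49% of the stretch of the path in which the bonds change lies before the transition state. As for its place between the two ends, the blind forecast that the transition state would be central holds: early or late is judged here by the bond orders: on average the two forming and breaking bonds have come 47% of their way at the transition state (early under 40%, late over 60%), which makes it central; the place on the way, in per cent of the stretch, is a second measure.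

How high is it? The climb to the transition state comes to a 23.7 kcal/mol barrier above the minimum at the reactant end of the path, in electronic energy at ωB97M-V/def2-TZVP//B3LYP-D3(BJ)/def2-SVP in the gas phase, and the path's own barrier is a 15.3 kcal/mol barrier above the minimum at the reactant end of the path, in electronic energy at B3LYP-D3(BJ)/def2-SVP in the gas phase. The blind forecast of 23.0 kcal/mol for the barrier in electronic energy above the minimum at the reactant end of the path at B3LYP-D3(BJ)/def2-SVP in the gas phase turned out 7.7 kcal/mol too high.

Do the two bonds change together or one after the other? The blind forecast that S3-C6 would change before N1-C7 along the path holds: along the path S3-C6 changes before N1-C7. S3-C6 has made half of its change by 36% of the stretch of the path in which the bonds change, and N1-C7 has made half of its change by 61% of that stretch.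

Then look again at N1-C7 and S3-C6. 76% of the way along the stretch of the path in which the bonds change, the electronic energy at B3LYP-D3(BJ)/def2-SVP in the gas phase lies 4.7 kcal/mol above the minimum at the reactant end of the path; N1-C7 measures 1.61 Å (bond order 0.80), S3-C6 measures 2.85 Å (0.06). The path goes on beyond the point at 76% of that stretch: the energy there is still 18.3 kcal/mol above the minimum at the product end of the path. The calculation gives a -13.6 kcal/mol reaction energy between the minima at the two ends of the path, in electronic energy at B3LYP-D3(BJ)/def2-SVP in the gas phase. This step's reaction energy is better taken from ωB97M-V/def2-TZVP, which on the same geometries gives -5.9 kcal/mol.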